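How far along its path does the saddle point lie when this bicyclic compound gives off dinitrogen, and how does that compare with other steps of its kind?

Good question; let us take it slowly. Start at the reactant end of the path, before any bond has started to change. The whole step, as drawn, is `CC[C@]1(C)C[C@H:4]2[CH:9]=[CH:7][C@@H:5]1[N:1]=[N:6]2>>CC[C@]1(C)C[CH:4]=[CH:9][CH:7]=[CH:5]1.[N:6]#[N:1]`. The step drawn here, read from left to right, is a retro-Diels-Alder loss of dinitrogen from the bicyclic adduct of an azine and an alkene.

Now read the reactant, `CC[C@]1(C)C[C@H:4]2[CH:9]=[CH:7][C@@H:5]1[N:1]=[N:6]2`, atom by atom. It has two bridgehead carbons, C4 and C5, and each of them carries one hydrogen. Three bridges of two atoms each join these bridgeheads. One bridge is the nitrogen pair, with N6 bonded to C4, N1 bonded to C5, and a double bond between the two nitrogens. Another is the carbon pair, with C9 bonded to C4, C7 bonded to C5, and a double bond between C9 and C7; each of these two carbons carries one hydrogen. The remaining bridge is saturated: a methylene carbon on C4 and a quaternary carbon on C5. Any two bridges make a six-membered ring, which gives three such rings in the drawn reactant.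

What stands at the reacting atoms? The nitrogens carry no substituent and no hydrogen. C4 has its hydrogen and the methylene carbon as its neighbour. C5 has its hydrogen and the quaternary carbon as its neighbour, and that carbon bears a methyl group and an ethyl group. The two bridgeheads therefore differ in what stands beside them.

Now the changes in the bonds. Two bonds break: C4-N6 and N1-C5. No new bond joins two atoms that were apart. N6-N1 rises to a triple bond, and the nitrogen pair leaves as `N#N`. C4-C9 rises to a double bond, C5-C7 rises to a double bond, and C7-C9 drops to a single bond. What remains is `CC[C@]1(C)C[CH:4]=[CH:9][CH:7]=[CH:5]1`, a six-membered ring of C4, C9, C7, C5, the quaternary carbon and the methylene carbon. The quaternary carbon keeps its methyl and ethyl groups and now stands beside the double bond at C5, while the methylene carbon stands beside the double bond at C4.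

How far have the two breaking bonds come at the saddle point?

Energies are electronic, at B3LYP-D3(BJ)/def2-SVP in the gas phase, counted from the minimum at the reactant end of the path; how far a bond has come means the share made of its change in Wiberg bond order between the path's two ends. This step's barrier is 6.8 kcal/mol and its reaction energy -37.3 kcal/mol. The saddle point has C4-N6 at 1.83 Å (bond order 0.58) and N1-C5 at 1.82 Å (bond order 0.60). At the saddle point the two breaking bonds have come 37% of their way on the mean; its class, 376 steps computed alike, has a median of 39%, with eight of ten from 36% to 42%: this step lies at the lower edge of that span, within a point of its end. Cut in two at their median reaction energy, -35.3 kcal/mol, these steps stand so: the more downhill half has its saddle points at a median of 38%, the other half at 39%: within a point of each other: in this class the two halves do not part; this step is of the more downhill half. Taken class by class, 167 classes computed alike: the classes' saddle points lie at a median of 26% in the third with the most downhill median reaction energies (-107.9 kcal/mol to -35.0 kcal/mol), 39% in the middle third, 51% in the third at the uphill end (-7.8 kcal/mol to +38.4 kcal/mol); this step's class, at -35.3 kcal/mol, belongs to the first third; for related steps textbooks know this direction, the more downhill the earlier the saddle point, as the Hammond postulate. Eight of ten or more of the steps of this step's class keep within 3 points of its median; allow for as much on a next step of the class.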